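In `O=C1CC[N+:6](=[CH2:2])[N-:9]1` the methylene carbon C2 is doubly bonded to the positively charged N6, while N9, with the formal negative charge, is joined to N6 and to the ring carbonyl carbon. In `COC(=O)[CH:7]=[CH2:8]` C7 carries the methoxycarbonyl group and C8 is a bare methylene end. The step as drawn is `O=C1CC[N+:6](=[CH2:2])[N-:9]1.COC(=O)[CH:7]=[CH2:8]>>COC(=O)[C@@H:7]1[CH2:2][N:6]2CCC(=O)[N:9]2[CH2:8]1`. C2-C7 forms and N9-C8 forms. C2-N6 drops to a single bond, and C7-C8 drops to a single bond. The product holds two five-membered rings that share one bond. The step drawn here, read from left to right, is a 1,3-dipolar cycloaddition of an azomethine imine to an alkene. The transition state in question is endo, with the ester carbonyl group s-cis to the C7-C8 double bond.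

How high should the barrier be, from these structures alone? The forecaster judged the pair fairly activated, since the dipole should lie relatively high in energy and the alkene should be polarized. The forecaster reasoned that two strong sigma bonds would replace two pi bonds and that the dipole would lose its charge separation. It expected the lactam to stabilise the dipole somewhat and so to temper the energy released.

Unless the sentence names something else, read every energy as electronic energy at ωB97M-V/def2-TZVP on geometries from B3LYP-D3(BJ)/def2-SVP in the gas phase and every barrier as measured from the separated molecules. The calculation places the saddle point at a 3.1 kcal/mol barrier at ωB97M-V/def2-TZVP//B3LYP-D3(BJ)/def2-SVP in the gas phase, in electronic energy, above the separated molecules. The blind forecast of 12.0 kcal/mol for the barrier in electronic energy above the separated molecules at ωB97M-V/def2-TZVP//B3LYP-D3(BJ)/def2-SVP in the gas phase proved 8.9 kcal/mol too high.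

That figure is the bare electronic one, and each further kind of energy has its own value. Zero-point energy is the vibrational energy that a molecule keeps even at absolute zero. With that term the climb comes to a 5.0 kcal/mol barrier at ωB97M-V/def2-TZVP//B3LYP-D3(BJ)/def2-SVP in the gas phase, in electronic energy with zero-point energy, above the separated molecules. Enthalpy brings a 4.3 kcal/mol barrier at ωB97M-V/def2-TZVP//B3LYP-D3(BJ)/def2-SVP in the gas phase, in enthalpy, above the separated molecules. Free energy brings an 18.5 kcal/mol barrier at ωB97M-V/def2-TZVP//B3LYP-D3(BJ)/def2-SVP in the gas phase, in free energy (harmonic, 1 atm), above the separated molecules. The treatment of the low modes comes in next, with an 18.9 kcal/mol barrier at ωB97M-V/def2-TZVP//B3LYP-D3(BJ)/def2-SVP in the gas phase, in free energy (low modes after Grimme, 1 atm), above the separated molecules. The standard state is the remaining choice, and it brings a 16.6 kcal/mol barrier at ωB97M-V/def2-TZVP//B3LYP-D3(BJ)/def2-SVP in the gas phase, in free energy (harmonic, 1 M), above the separated molecules and a 17.0 kcal/mol barrier at ωB97M-V/def2-TZVP//B3LYP-D3(BJ)/def2-SVP in the gas phase, in free energy (low modes after Grimme, 1 M), above the separated molecules.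

Every count up to here starts from the separated molecules. The two partners also form a complex at the reactant end of the path, and from that minimum the saddle point stands at an 11.6 kcal/mol barrier at ωB97M-V/def2-TZVP//B3LYP-D3(BJ)/def2-SVP in the gas phase, in electronic energy, above the complex of the two partners. The same zero yields a 13.7 kcal/mol barrier at ωB97M-V/def2-TZVP//B3LYP-D3(BJ)/def2-SVP in the gas phase, in free energy (low modes after Grimme, 1 M), above the complex of the two partners. Counted from the complex of the two partners the barrier in electronic energy at B3LYP-D3(BJ)/def2-SVP in the gas phase is 10.9 kcal/mol higher than counted from the separated molecules. Keep basis-set superposition in mind: with a double-zeta basis, partners that sit close use each other's basis functions, so the complex and the saddle point both come out a few kcal/mol too low relative to the separated molecules.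

The step has a -36.1 kcal/mol reaction energy at ωB97M-V/def2-TZVP//B3LYP-D3(BJ)/def2-SVP in the gas phase, in electronic energy, between the minima at the two ends of the path. It also has a -31.7 kcal/mol reaction energy at B3LYP-D3(BJ)/def2-SVP in the gas phase, in electronic energy, between the minima at the two ends of the path. The relaxed molecules have a -44.6 kcal/mol reaction energy at ωB97M-V/def2-TZVP//B3LYP-D3(BJ)/def2-SVP in the gas phase, in electronic energy, between the separate, relaxed molecules of the two sides. The blind forecast of -37.0 kcal/mol for the reaction energy in electronic energy between the separate, relaxed molecules of the two sides at ωB97M-V/def2-TZVP//B3LYP-D3(BJ)/def2-SVP in the gas phase proved 7.6 kcal/mol too high.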